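`C[BH-:9](C)[N+:7](C1CCC1)=[CH2:5]>>C[B:9](C)[N:7](C1CCC1)[CH3:5]`

`C[BH-:9](C)[N+:7](c1cccc(Cl)c1)=[CH2:5]>>C[B:9](C)[N:7](c1cccc(Cl)c1)[CH3:5]`

The two reactions drawn here belong to one class: read from left to right, each is a hydride shift from boron to carbon in the Lewis adduct of a borane and an imine.

What stays the same in both: B9 carries two methyl groups and H9 and is bonded to N7, and N7 is double-bonded to C5, a terminal methylene carbon. B9 is drawn with a negative formal charge, N7 with a positive one. The reacting atoms are the same too, in the cyclobutyl member and in the 3-chlorophenyl member: H9 travels from B9 to C5, across the chain B9, N7, C5. The H9-C5 bond forms, the B9-H9 bond breaks, and in the same step C5-N7 drops to a single bond.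

What differs is one group. The cyclobutyl member has a saturated four-membered carbon ring, and the 3-chlorophenyl member has a benzene ring with chlorine meta to the point of attachment. Note for later: either group sits directly on N7, a reacting atom, through a ring carbon, one atom away from both B9 and C5. The chlorine stands out on the ring, away from the reacting atoms.

Products: in each, C5 is now a methyl group on N7, which keeps its ring group and its bond to B9. B9 is left with its two methyl groups and N7, and neither B9 nor N7 carries a formal charge.

For either member a barrier is the height above the reactant at its lowest located minimum; no lower barrier is named where the two lie within 1.0 kcal/mol; the geometries come from the gas phase for both media; every barrier below is an electronic energy at B3LYP-D3(BJ)/def2-SVP.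

In the gas phase, the cyclobutyl member has a barrier of 27.5 kcal/mol and the 3-chlorophenyl member one of 24.6 kcal/mol: the 3-chlorophenyl member has the lower barrier, by 2.9 kcal/mol.

For the cyclobutyl member the barrier in a conductor-like polarizable continuum model of acetonitrile is 30.1 kcal/mol, for the 3-chlorophenyl member it is 26.6 kcal/mol: the 3-chlorophenyl member has the lower barrier, by 3.5 kcal/mol.

The cyclobutyl member's barrier moves by +2.6 kcal/mol from the gas phase to the conductor-like model of acetonitrile, the 3-chlorophenyl member's by +2.0 kcal/mol; with its sign, as the 3-chlorophenyl member's barrier less the cyclobutyl member's, the gap reads -2.9 kcal/mol and then -3.5 kcal/mol: a move of 0.6 kcal/mol.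

Across 115 counted pairs of 80 reactions in this class, the sizes of the moves have these medians: 2.7 kcal/mol for a barrier, 0.5 kcal/mol for a gap; for eight of ten gaps the move is 1.0 kcal/mol or less; where the gap is called in the gas phase, in 75 pairs, the order holds in the conductor-like model of acetonitrile in 65, turns in none and is too close to call in 10; this pair is among those counted.

If a further pair of this class is in question, the gap in the conductor-like model of acetonitrile is estimated as the gap in the gas phase, plus or minus 1.0 kcal/mol in eight cases of ten; the barriers themselves move at least twice as far: 2.7 kcal/mol in the median against 0.5 kcal/mol; what is counted is what the change of medium does to a pair's gap, not the error of the continuum model.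

With 0.6 kcal/mol, the move of this pair's gap lies within the allowance of 1.0 kcal/mol; the pair's order holds: the 3-chlorophenyl member has the lower barrier in the gas phase and in the conductor-like model of acetonitrile.

How often such an estimate holds was counted on some computed cases of the class; for further cases it may hold less often.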